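What happens in `COC[C@@H:3]1[C:6](=O)[CH:8]=[C:2]1OC>>COC/[CH:3]=[C:2](/OC)[CH:8]=[C:6]=O`, and how high is the barrier of that step?

Begin with what the drawing shows. The reactant, `COC[C@@H:3]1[C:6](=O)[CH:8]=[C:2]1OC`, is a four-membered ring of carbon atoms. C6 is the carbonyl carbon of a ring ketone, and its oxygen stands outside the ring. C2 bears a methoxy group. C8 bears one hydrogen and is joined to C2 by the ring double bond. C3 is the saturated ring carbon: it bears one hydrogen and a methoxymethyl group, and it is a stereocentre as drawn. Its two ring neighbours are C6 and C2, the carbonyl carbon on one side and the carbon with the methoxy group on the other.

Now look at the far end of the arrow. The product, `COC/[CH:3]=[C:2](\[CH:8]=[C:6]=O)OC`, has no ring. Its chain runs from the methoxymethyl group through C3, C2 and C8 to C6. C6 is now the central carbon of a ketene, with double bonds to C8 and to its oxygen. C2 keeps its methoxy group, and C3 keeps its methoxymethyl group and its hydrogen, but C3 is a stereocentre no longer.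

Compare the two drawings bond by bond. One bond breaks, C6-C3, and none forms. The reactant has its carbon-carbon double bond at C8-C2, whereas the product shows carbon-carbon double bonds at C2-C3 and C6-C8. All four ring carbons stay in one chain, and a single cut opens the ring. What remains to ask is how high the saddle point between these two structures lies.

Each number in a solvent rests on single points at the gas-phase geometries, in electronic energy at B3LYP-D3(BJ)/def2-SVP, and is set against the gas phase; the barrier is counted from the minimum at the reactant end of the path; up to 0.5 kcal/mol counts as about the same. For this ring opening, the calculation finds a barrier of 24.0 kcal/mol in the gas phase. Acetonitrile raises the barrier by 2.0 kcal/mol in the conductor-like model and raises it by 2.2 kcal/mol in SMD. Toluene raises the barrier by 1.2 kcal/mol in the conductor-like model and raises it by 1.4 kcal/mol in SMD. Of the two solvents in the conductor-like model, acetonitrile gives the higher barrier, by 0.8 kcal/mol. Charges are IAO charges. The labelled atoms are the carbons C3, C6, C8 and C2 of the drawn reactant: C6-C3 breaks, C6-C8 rises to a double bond, C2-C3 rises to a double bond, and C8-C2 drops to a single bond. At the transition state the labelled atoms bear 0.20 e more charge, signs aside, than at the reactant end of the path. In every 100 steps computed alike whose labelled atoms bear over 0.10 e more charge, signs aside, at the transition state, acetonitrile in the conductor-like model lowers the barrier in 64, raises it in 15 and leaves it about the same in 21: this step belongs to the 15 with the higher barrier; in SMD acetonitrile raises this step's barrier.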